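Look at the board with me: `O=[c:6]1[o:1][n:8][c:9](-[c:3]2ccc(Cc3ccccc3)nc2)[o:4]1>>O=[C:6]=[O:1].c1ccc(Cc2cc[c:3]([N:8]=[C:9]=[O:4])cn2)cc1`. On seeing these structures, the forecaster reasoned that the weak nitrogen-oxygen bond N8-O1 would be the one to watch. The step drawn here, read from left to right, is a loss of carbon dioxide from a dioxazolone to an isocyanate (the Lossen type).

What exactly is on the board? The reactant holds a five-membered ring that carries an exocyclic carbonyl oxygen and a pyridyl ring. Now read the labels. C3 is bonded to C9 on the left and to N8 on the right. So C3-N8 forms, while C3-C9, N8-O1 and C6-O4 break. Carbon dioxide leaves with C6, O1 and the exocyclic oxygen, and N8, C9 and O4 remain as the isocyanate on C3.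

How hard should this be? The forecaster reasoned that the two cumulated double bonds of the products would give a large driving force. The forecaster expected a climb all the same, because N8-O1 would have to be largely broken before the aryl shift could take over, and C6-O4 would have to loosen as well. A pyridyl group should also migrate somewhat less readily than a plain phenyl.

And what should the saddle point look like? The forecaster pictured C3 bridging C9 and N8, with C3-C9 stretched and C6-O4 clearly loosened. It reasoned that bond breaking and bond making would both be partly advanced, and that the product side would pull the saddle point back somewhat. The forecaster concluded that the transition state should lie centrally between reactant and product.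

Now you can turn to the calculation. For the energies, what follows is free energy (low modes after Grimme, 1 atm) at PBE0-D3(BJ)/def2-TZVP on geometries from B3LYP-D3(BJ)/def2-SVP in the gas phase wherever nothing else is named, with each barrier counted from the reactant at its lowest located minimum. Start with the two ends of the step: the calculation gives a -51.1 kcal/mol reaction energy in free energy (low modes after Grimme, 1 atm) between the separate, relaxed molecules of the two sides at PBE0-D3(BJ)/def2-TZVP//B3LYP-D3(BJ)/def2-SVP in the gas phase. How high is the pass between them? The climb comes out as a barrier in free energy (low modes after Grimme, 1 atm) above the reactant at its lowest located minimum at PBE0-D3(BJ)/def2-TZVP//B3LYP-D3(BJ)/def2-SVP in the gas phase that comes to 42.7 kcal/mol. The blind forecast of 36.0 kcal/mol for the barrier in free energy (low modes after Grimme, 1 atm) above the reactant at its lowest located minimum at PBE0-D3(BJ)/def2-TZVP//B3LYP-D3(BJ)/def2-SVP in the gas phase was 6.7 kcal/mol too low.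

Next, look at the saddle point itself, beginning with the migrating carbon. Take C3-C9: the bond starts from a C3-C9 distance of 1.46 Å at the reactant end of the path and stands at a C3-C9 distance of 1.53 Å at the transition state. The forecast of 1.90 Å for C3-C9 was 0.37 Å too long.

What about the ring? C6-O4 runs from a C6-O4 distance of 1.38 Å at the reactant end of the path to a C6-O4 distance of 2.12 Å at the transition state. The forecast of 1.75 Å for C6-O4 was 0.37 Å too short.

Two bonds remain. N8-O1 runs from an N8-O1 distance of 1.40 Å at the reactant end of the path to an N8-O1 distance of 1.93 Å at the transition state. The new bond stands at a C3-N8 distance of 2.15 Å and ends at a C3-N8 distance of 1.39 Å at the product end of the path.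

The optimised saddle point has a single imaginary frequency of 423i cm-1. What moves in that mode? N8-O1 makes up 43% of the stretching of the four forming and breaking bonds in the imaginary mode, and C6-O4 makes up 36% of the stretching of the four forming and breaking bonds in the imaginary mode. Alongside these, C3-N8 makes up 20% of the stretching of the four forming and breaking bonds in the imaginary mode, and C3-C9 makes up 1% of the stretching of the four forming and breaking bonds in the imaginary mode.

Now for charges and bond orders: charges are IAO charges and bond orders are Wiberg bond orders in the IAO basis, at B3LYP-D3(BJ)/def2-SVP. Watch the two ring oxygens. O4 carries -0.30 e on O4 at the reactant end of the path and then -0.46 e on O4 at the transition state. O1 carries -0.21 e on O1 at the reactant end of the path and then -0.30 e on O1 at the transition state.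

Compare the breaking bonds: the bond order of N8-O1 at the transition state, 0.35, is smaller than that of C3-C9, 0.85, and the bond order of N8-O1 at the transition state, 0.35, is larger than that of C6-O4, 0.20. The saddle point also shows a bond order of 1.50 for C9-O4 at the transition state and a bond order of 1.67 for O1-C6.

So how far has each changing bond come? C3-N8 has made 15% of its change in bond order, and C3-C9 has made 21% of its change in bond order. N8-O1 has made 65% of its change in bond order, and C6-O4 has made 79% of its change in bond order. Beside these stands a synchronicity of 0.60 at the transition state. On average the four forming and breaking bonds stand at 45% of their change in bond order at the transition state. The blind forecast that the transition state would be central holds: this is a central transition state.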